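How high is the barrier for `FC(F)(F)[C:5]([CH:4]=[CH2:3])=[CH2:9].O=C[C:2](F)=[CH2:7]>>O=C[C@@:2]1(F)[CH2:9][C:5](C(F)(F)F)=[CH:4][CH2:3][CH2:7]1`, and how far along the path does its transition state lie?

The forecaster thought at once of the aldehyde group and the fluorine on C2. It reasoned that the double bond C2-C7 would be electron-poor, and that this would help the addition. The trifluoromethyl group on C5 should withdraw density from the diene and weaken its donor ability. The forecaster concluded that this would partly cancel the helpful polarization. The barrier was expected to lie somewhat above that of a plain diene with a comparable partner.

The forecaster then turned to the two new bonds. It reasoned that C3 and C7 were the unsubstituted ends, so C3-C7 would form first and be the shorter bond at the transition state. It argued that C2 would best stabilize developing charge, so C9-C2 should lag and be the longer one. The trifluoromethyl group next to C9 was thought to slow bonding at that end further. The forecaster pictured both forming bonds as still long and the ring as far from closed. It reasoned that the bond at the favoured end would already be substantially advanced, and it concluded that the transition state would be central.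

Keep those expectations in mind, and let us go through the step one question at a time, beginning with what the drawing itself tells us.

As drawn, from left to right, this step is a Diels-Alder reaction.

Partner A is `[CH2:3]=[CH:4][C:5](=[CH2:9])C(F)(F)F`, which bears C3, C4, C5 and C9, and partner B is `[CH2:7]=[C:2](F)C=O`, which bears C2 and C7.

In the drawn product, C3-C7 and C9-C2 are new bonds, and they close a ring of six atoms. C4-C5 rises to a double bond. C3-C4 drops to a single bond, C5-C9 drops to a single bond, and C7-C2 drops to a single bond. The fluorine and the aldehyde group stay on C2, and the trifluoromethyl group stays on C5.

Start with the geometry of the saddle point, one new bond at a time. The optimised structure has C3-C7 at 2.09 Å at the transition state. The forecast of 2.12 Å for C3-C7 was 0.03 Å too long, which counts as a hit. Now the second new bond, where the calculation has C9-C2 at 2.51 Å. The forecast of 2.55 Å for C9-C2 was 0.04 Å too long, which counts as a hit. The closed product is the yardstick for both, with C3-C7 at 1.54 Å at the product end of the path and C9-C2 at 1.54 Å.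

Lengths are one measure, and we need a second one now. By bond order is meant the Wiberg bond order in the IAO basis, by charge the IAO charge, at B3LYP-D3(BJ)/def2-SVP. The saddle point carries a C3-C7 bond order of 0.44 at the transition state and a C9-C2 bond order of 0.21. Around the ring, the same structure has a C4-C5 bond order of 1.32 and a C3-C4 bond order of 1.47, and beside them stand a C5-C9 bond order of 1.56 and a C7-C2 bond order of 1.43. Put as progress, C3-C7 stands at 44% of its change in bond order, and C9-C2 stands at 21% of its change in bond order. The two forming bonds have made 32% of their change in bond order on average. The blind forecast that the transition state would be central does not hold: the saddle point is early. The path runs in one stage.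

What about electrons moving between the two molecules? At the saddle point, partner A has given up 0.09 e of charge at the transition state, and partner B has taken up 0.09 e of charge at the transition state. Turn next to the frontier orbitals. The calculation places the HOMO of partner A at -7.2 eV at B3LYP-D3(BJ)/def2-SVP and the LUMO of partner B at -2.3 eV at B3LYP-D3(BJ)/def2-SVP. For the opposite pairing it places the HOMO of partner B at -7.7 eV at B3LYP-D3(BJ)/def2-SVP and the LUMO of partner A at -1.6 eV at B3LYP-D3(BJ)/def2-SVP. The gap from the HOMO of partner A to the LUMO of partner B at B3LYP-D3(BJ)/def2-SVP, 4.8 eV, is smaller than the gap from the HOMO of partner B to the LUMO of partner A at B3LYP-D3(BJ)/def2-SVP, 6.1 eV.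

That leaves your first question, the energy. Energies are given in electronic energy at M06-2X/def2-TZVP//B3LYP-D3(BJ)/def2-SVP in the gas phase and a barrier is counted from the separated molecules, unless something else is named. Over the whole step, the calculation arrives at a reaction energy that comes to -50.3 kcal/mol in electronic energy between the separate, relaxed molecules of the two sides at M06-2X/def2-TZVP//B3LYP-D3(BJ)/def2-SVP in the gas phase. Next, consider what it costs to bring each molecule into its shape at the saddle point. The electronic distortion energy of partner B at B3LYP-D3(BJ)/def2-SVP in the gas phase, 8.6 kcal/mol, is smaller than that of partner A, 16.6 kcal/mol. The 16.6 kcal/mol of electronic energy to distort partner A, the 8.6 kcal/mol of electronic energy to distort partner B and the electronic interaction energy of -16.4 kcal/mol between them add up to the barrier of 8.8 kcal/mol in electronic energy above the separated molecules at B3LYP-D3(BJ)/def2-SVP in the gas phase. The climb that counts for your question comes out as a 15.4 kcal/mol barrier in electronic energy above the separated molecules at M06-2X/def2-TZVP//B3LYP-D3(BJ)/def2-SVP in the gas phase. The blind forecast of 21.0 kcal/mol for the barrier in electronic energy above the separated molecules at M06-2X/def2-TZVP//B3LYP-D3(BJ)/def2-SVP in the gas phase was 5.6 kcal/mol too high.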